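On seeing the two structures, the forecaster thought of an insertion of an alkene into an amide bond through a small ring of reacting atoms. The drawn reaction is `[CH2:8]=[CH2:2].C[NH:9][C:5](=O)C#N>>C[NH:9][CH2:2][CH2:8][C:5](=O)C#N`. In it, C8-C5 forms and C2-N9 forms, while N9-C5 breaks. The atoms C2, C8, C5 and N9 are the four that change partners.

The forecaster reasoned that a thermal process of this four-centre kind across an unactivated alkene would be very costly. It reasoned that the carbonyl oxygen and the cyano group on the acyl carbon should make that carbon strongly electrophilic, and that the amide bond should therefore be easier to break than in a simple amide. The forecaster judged the methylated nitrogen to be a reasonable nucleophile (probably mistakenly, since an amide nitrogen is a poor one), but it thought that an unpolarised alkene would make the attack of nitrogen on carbon the costly part. From this the forecaster expected the new carbon-nitrogen contact to be still long at the saddle point, and it expected the old amide bond to be stretched considerably by then. The forecaster assumed that the exchange of a pi bond and an amide bond for two new sigma bonds should release some energy, so that the transition state should lie midway between the two ends.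

Before the computed results are taken up, the two molecules need names: partner A is `C[NH:9][C:5](=O)C#N`, which bears C5 and N9, and partner B is `[CH2:8]=[CH2:2]`, which bears C2 and C8. Geometry comes before energy in this discussion. The optimised saddle point has the reacting atoms in a ring of four, and the bond from nitrogen to the alkene carbon is the natural starting point there. The calculation places C2-N9 at 1.96 Å at the transition state, to be set beside C2-N9 at 1.45 Å at the product end of the path. On this distance, the blind forecast of 2.05 Å for C2-N9 at the transition state was 0.09 Å too long, which counts as a hit.

The amide bond is the next item. At the start, the optimised structure has N9-C5 at 1.36 Å at the reactant end of the path, and the saddle point has N9-C5 at 1.54 Å at the transition state. The forecast of 1.85 Å for N9-C5 was 0.31 Å too long. The remaining new bond received no separate estimate; the computed geometry shows C8-C5 at 2.06 Å.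

How far each bond has come is a question for bond orders, and a convention is needed for them: bond orders are Wiberg bond orders in the IAO basis and charges are IAO charges, at B3LYP-D3(BJ)/def2-SVP. For the two new bonds, C8-C5 stands at 41% of its change in bond order at the transition state and C2-N9 stands at 44% of its change in bond order. For the amide bond, N9-C5 stands at 33% of its change in bond order. In the calculation, on average the three forming and breaking bonds stand at 39% of their change in bond order. As to where the saddle point lies between the two ends, the blind forecast that the transition state would be central does not hold: the saddle point is early. The alkene bond itself retains a bond order of 1.32 for C2-C8 at the transition state. Two further descriptors of the path are available: the path runs in one stage, and the calculation assigns a synchronicity of 0.92 at the transition state.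

The energy is the last matter, and it too rests on a convention: barriers are counted from the separated molecules; unless something else is named they are given in electronic energy, in the gas phase, at ωB97M-V/def2-TZVP//B3LYP-D3(BJ)/def2-SVP. A decomposition is available at the level of the geometry, where the 32.2 kcal/mol of electronic energy to distort partner A, the 11.2 kcal/mol of electronic energy to distort partner B and the electronic interaction energy of 7.3 kcal/mol between them add up to the barrier of 50.7 kcal/mol in electronic energy above the separated molecules at B3LYP-D3(BJ)/def2-SVP in the gas phase. The height of the saddle point, with the same structures and the reference functional, comes out as a barrier of 54.1 kcal/mol in electronic energy above the separated molecules at ωB97M-V/def2-TZVP//B3LYP-D3(BJ)/def2-SVP in the gas phase. Against that figure, the blind forecast of 52.0 kcal/mol for the barrier in electronic energy above the separated molecules at ωB97M-V/def2-TZVP//B3LYP-D3(BJ)/def2-SVP in the gas phase was 2.1 kcal/mol too low.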